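`C=C[C:7]#[N+:1][O-:2].COC[C:8](C(F)F)=[O:9]`

Question: which bonds change in the step below, and what does the computed barrier of this step say for a further step of its class?

A vinyl group sits on C7 of `C=C[C:7]#[N+:1][O-:2]`, the carbon bonded to N1, and N1 carries O2. A methoxymethyl group and a difluoromethyl group sit on the carbonyl carbon C8 of `COC[C:8](C(F)F)=[O:9]`, which is double-bonded to O9. The step leads from these two molecules to `C=C[C:7]1=[N:1][O:2][C@@:8](COC)(C(F)F)[O:9]1`. The step drawn here, read from left to right, is a 1,3-dipolar cycloaddition of a nitrile oxide to a carbonyl group.

The nitrile oxide has a triple bond C7-N1 as drawn, with a formal positive charge on N1 and a formal negative charge on O2. The partner is a ketone, and O9-C8 is its carbonyl bond. Two bonds form: C7-O9 joins the nitrile carbon to the carbonyl oxygen, and O2-C8 joins the oxide oxygen to the carbonyl carbon. O9-C8 drops to a single bond. C7-N1 is drawn double in the product, and neither N1 nor O2 carries a formal charge there. The product's ring has five atoms, C7, N1, O2, C8 and O9 in that order, and C8 is drawn with a defined configuration.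

The structures are the gas-phase ones throughout, and a solvent model is laid on them in single-point calculations; all barriers rest on electronic energies from B3LYP-D3(BJ)/def2-SVP; as its zero a barrier has the separated molecules. This step's barrier stands at 4.9 kcal/mol in the gas phase and at 6.6 kcal/mol in a conductor-like polarizable continuum model of toluene: a change of +1.7 kcal/mol. In the class as counted, 72 steps, eight of ten shifts lie from +1.2 kcal/mol to +1.9 kcal/mol, around a median of +1.5 kcal/mol; this step belongs to those counted and lies within that span. As for a further step of this class, to get the barrier in the conductor-like model of toluene, add 1.5 kcal/mol to the one in the gas phase; the margin on that is 0.4 kcal/mol (so far does the span reach from its median); what the margin covers is the shift's spread among the counted steps, not a model's error. This step's barrier by the rule is 4.9 kcal/mol plus 1.5 kcal/mol, which is 6.4 kcal/mol, while the conductor-like model of toluene gives 6.6 kcal/mol; the gap, 0.2 kcal/mol, lies inside the margin; with nothing added the gap would be 1.7 kcal/mol.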